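`N#CC[C:7]1(CC#N)[CH2:9][C:4](=O)[CH2:2]1`

One position varies in this series: C7, the ring carbon that stands opposite the carbonyl carbon C4. Each member bears two identical groups on C7, and the groups tried there are cyanomethyl, fluoro, ethyl and cyclopropyl. The ring as drawn holds four atoms, and a ketone oxygen stands on one of them.

What do all four share? The cyanomethyl member serves as the drawing: `N#CC[C:7]1(CC#N)[CH2:9][C:4](=O)[CH2:2]1>>N#CC[C:7](CC#N)=[CH2:2].O=[C:4]=[CH2:9]`. Two bonds break, C9-C7 and C2-C4, and the one ring becomes two molecules. One of them holds C7 and C2, here `[CH2:2]=[C:7](CC#N)CC#N`. The other holds C9, C4 and the oxygen, and it is `[CH2:9]=[C:4]=O` in every member. C7-C2 rises to a double bond, and C9-C4 rises to a double bond.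

What differs, and where does it stand relative to the reacting atoms? The fluoro member starts from `O=[C:4]1[CH2:9][C:7](F)(F)[CH2:2]1`, the ethyl member from `CC[C:7]1(CC)[CH2:9][C:4](=O)[CH2:2]1` and the cyclopropyl member from `O=[C:4]1[CH2:9][C:7](C2CC2)(C2CC2)[CH2:2]1`. The varied groups are bonded directly to C7, which is an end of the breaking bond C9-C7 and an end of C7-C2. C4 lies two bonds away from C7 on either side of the ring, and no varied group is bonded to C2, C4 or C9.

The atom bonded to C7 sorts the members into two groups. The fluoro member puts fluorine on C7, and the other three put carbon there. Among those three, the ethyl and cyanomethyl members each carry a methylene on C7, ending in a methyl group in one and a cyano group in the other. The cyclopropyl member ties its carbon into a ring of three atoms.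

How high is the climb to the transition state in each member? The level is ωB97M-V/def2-TZVP//B3LYP-D3(BJ)/def2-SVP in the gas phase, the energies are given in electronic energy and a barrier is counted from the reactant at its lowest located minimum, unless something else is named. In the calculation, in rising order of the barrier in electronic energy above the reactant at its lowest located minimum at ωB97M-V/def2-TZVP//B3LYP-D3(BJ)/def2-SVP in the gas phase: the cyclopropyl member, 47.4 kcal/mol; the ethyl member, 49.9 kcal/mol; the cyanomethyl member, 56.8 kcal/mol; the fluoro member, 61.2 kcal/mol. Between them the four members cover a range of 13.8 kcal/mol between the lowest and the highest value of the barrier in electronic energy above the reactant at its lowest located minimum at ωB97M-V/def2-TZVP//B3LYP-D3(BJ)/def2-SVP in the gas phase in the series.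

Three things remain open. Does the reaction energy go along with these barriers? Does a length at the transition state? And how evenly do the two breaking bonds change in each member?

Start with the whole change, from the ring to the two separate molecules. What does it cost? The calculation gives a reaction energy for the cyclopropyl member of 25.7 kcal/mol in electronic energy between the separate, relaxed molecules of the two sides at ωB97M-V/def2-TZVP//B3LYP-D3(BJ)/def2-SVP in the gas phase and a reaction energy for the ethyl member of 26.6 kcal/mol in electronic energy between the separate, relaxed molecules of the two sides at ωB97M-V/def2-TZVP//B3LYP-D3(BJ)/def2-SVP in the gas phase. Next in line stand a reaction energy for the cyanomethyl member of 27.2 kcal/mol in electronic energy between the separate, relaxed molecules of the two sides at ωB97M-V/def2-TZVP//B3LYP-D3(BJ)/def2-SVP in the gas phase and a reaction energy for the fluoro member of 30.4 kcal/mol in electronic energy between the separate, relaxed molecules of the two sides at ωB97M-V/def2-TZVP//B3LYP-D3(BJ)/def2-SVP in the gas phase. Does the reaction energy go along with the barrier here?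

Among the four members, in every pair that differs in both, the lower barrier in electronic energy above the reactant at its lowest located minimum at ωB97M-V/def2-TZVP//B3LYP-D3(BJ)/def2-SVP in the gas phase goes with the lower reaction energy between the separate, relaxed molecules of the two sides; in two further pairs the barrier differs though the reaction energy does not.

Now the saddle point itself, where each member has two breaking bonds to measure. C9-C7 joins the ring carbon that bears the varied groups to a methylene, and C2-C4 joins a methylene to the carbonyl carbon. In rising order of the length of C9-C7 at the transition state: the fluoro member, 2.54 Å; the ethyl member, 2.65 Å, and the cyanomethyl member, 2.66 Å, about the same; the cyclopropyl member, 2.71 Å. In rising order of the length of C2-C4 at the transition state: the cyclopropyl member, 1.67 Å, and the cyanomethyl member, 1.68 Å, and the ethyl member, 1.68 Å, about the same; the fluoro member, 1.74 Å. Does the C9-C7 distance go along with the barrier here?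

Among the four members, in every pair that differs in both, the lower barrier in electronic energy above the reactant at its lowest located minimum at ωB97M-V/def2-TZVP//B3LYP-D3(BJ)/def2-SVP in the gas phase goes with the longer C9-C7 distance at the transition state; in one further pair the barrier differs though that distance does not.

Bond orders are Wiberg bond orders in the IAO basis, at B3LYP-D3(BJ)/def2-SVP. How far have the two breaking bonds come at the saddle point? The transition state is central in all four members. The two breaking bonds have made 48% of their change in bond order on average at the transition state of the cyanomethyl member, and the two breaking bonds have made 50% of their change in bond order on average at the transition state of the ethyl member. The two breaking bonds have made 51% of their change in bond order on average at the transition state of the cyclopropyl member, and the two breaking bonds have made 54% of their change in bond order on average at the transition state of the fluoro member.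

How evenly do the two bonds share that change? Here the calculation has a synchronicity of 0.50 at the transition state of the cyclopropyl member and a synchronicity of 0.55 at the transition state of the ethyl member. Beside them stand a synchronicity of 0.56 at the transition state of the cyanomethyl member and a synchronicity of 0.64 at the transition state of the fluoro member.

Which of the two breaking bonds has gone further in each member? C9-C7 is further along than C2-C4 at the transition state of the cyanomethyl member, and at the transition state of the fluoro member, C9-C7 is further along than C2-C4. For the remaining two, at the transition state of the cyclopropyl member, C2-C4 is less advanced than C9-C7, and at the transition state of the ethyl member, C2-C4 is less advanced than C9-C7.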